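Exam question: follow the step `C/[N+:1]([O-:2])=[CH:7]/C1CC1.C/[CH:3]=[CH:6]/CC#N>>C[N:1]1[O:2][C@@H:6](CC#N)[C@H:3](C)[C@@H:7]1C1CC1` along its path, and state where its transition state lies and how high its barrier stands.

Start with the drawing. In `C/[N+:1]([O-:2])=[CH:7]/C1CC1`, N1 bears a methyl group and a formal positive charge, O2 is singly bonded to N1 and bears a formal negative charge, and C7 is doubly bonded to N1 and carries one hydrogen and a cyclopropyl group, a ring of three carbon atoms. In `C/[CH:3]=[CH:6]/CC#N`, C3 and C6 are joined by a double bond; C3 carries a methyl group and one hydrogen, and C6 carries one hydrogen and a methylene group that ends in the cyano group.

In the product `C[N:1]1[O:2][C@@H:6](CC#N)[C@H:3](C)[C@@H:7]1C1CC1`, two new bonds are drawn: C7-C3 forms between the carbon with the cyclopropyl group and the carbon with the methyl group, and O2-C6 forms between the oxygen and the carbon with the cyanomethyl side chain. C7-N1 drops to a single bond, and C3-C6 drops to a single bond. The atoms N1, O2, C6, C3 and C7 now make up a ring of five atoms, and the formal charges of the nitrogen and the oxygen are gone. The methyl group on N1, the methyl group on C3, the cyclopropyl group on C7 and the side chain on C6 all stay in place in the drawing.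

The step drawn here, read from left to right, is a 1,3-dipolar cycloaddition of a nitrone to an alkene.

For the path itself, energies are given in electronic energy at B3LYP-D3(BJ)/def2-SVP in the gas phase and a barrier is counted from the complex of the two partners, unless something else is named. Charges are IAO charges and bond orders are Wiberg bond orders in the IAO basis.

The pairs to watch are C7 and C3 on one side and O2 and C6 on the other. 24% into the stretch of the path in which the bonds change, the electronic energy at B3LYP-D3(BJ)/def2-SVP in the gas phase stands at 16.6 kcal/mol above the complex of the two partners; C7-C3 is 2.52 Å long (bond order 0.13), O2-C6 is 2.34 Å long (0.13).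

Where does the transition state lie? The transition state comes at 50% of the stretch of the path in which the bonds change.

How high is the barrier? The calculation gives a barrier of 23.0 kcal/mol at B3LYP-D3(BJ)/def2-SVP in the gas phase, in electronic energy, above the complex of the two partners. Beside it stands a barrier of 26.5 kcal/mol at ωB97M-V/def2-TZVP//B3LYP-D3(BJ)/def2-SVP in the gas phase, in electronic energy, above the complex of the two partners.

How far have the two forming bonds come at the transition state? At the transition state the two forming bonds stand, on average, at 40% of their change in bond order; under 40% counts as early and over 60% as late, so it is central; the per cent of the stretch measures something else, the place on the way. Along the path the bonds change in one stage.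

The pair C7-C3 and the pair O2-C6 are the ones to look at again. 77% into the stretch of the path in which the bonds change, the electronic energy at B3LYP-D3(BJ)/def2-SVP in the gas phase stands at 12.1 kcal/mol above the complex of the two partners; C7-C3 is 1.85 Å long (bond order 0.77), O2-C6 is 1.81 Å long (0.69). The path goes on beyond the point at 77% of that stretch: the energy there is still 28.5 kcal/mol above the minimum at the product end of the path. The step as a whole has a reaction energy of -16.4 kcal/mol at B3LYP-D3(BJ)/def2-SVP in the gas phase, in electronic energy, between the minima at the two ends of the path.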